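`Br[c:3]1o[cH:7][cH:8][cH:6]1.O=C(C(F)(F)F)[CH:9]=[CH2:4]`

Question: for the addition in which C3-C4 and C7-C9 form, what does a forecast made from the structures alone say about the barrier, the two new bonds and the place of the saddle point, and what does the calculation return on each item?

The forecaster thought at once of a ring carbon pair closing onto an alkene. To name the molecules: partner A is `Br[c:3]1[cH:6][cH:8][cH:7]o1`, which bears C3, C6, C7 and C8, and partner B is `[CH2:4]=[CH:9]C(=O)C(F)(F)F`, which bears C4 and C9. As drawn, partner A is a ring of five atoms with one oxygen, and C3 carries the bromine. In partner B the methylene carbon C4 is joined to C9, and C9 carries the carbonyl group with its trifluoromethyl group. In the product C3-C4 and C7-C9 are new bonds, C6-C8 rises to a double bond, and C4-C9 drops to a single bond.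

The forecaster reasoned that the trifluoromethyl ketone would make the alkene a strong taker of electrons. It reasoned that the ring would be the giver, so the two new bonds should be unequal at the saddle point. The forecaster judged the methylene carbon to be the end that would be attacked, so the bond from the bromine-bearing carbon should be the tighter of the two. The other new bond was expected to stay long. The forecaster thought that the bromine would stretch the tighter bond somewhat. On the energy, the forecaster argued that the ring would give up its special stability on the way to the saddle point. It reasoned that joining two molecules into one should add a further cost in free energy. The forecaster concluded that the barrier would come out at a middling height. It pictured a saddle point that should come early on the path, with both new bonds still long.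

Now the geometry of the optimised saddle point, where the reacting atoms form a ring of six atoms in the exo arrangement, with the ketone's carbonyl group s-cis to the reacting C4-C9 double bond. The calculation places C3-C4 measuring 1.93 Å at the transition state. On this distance, the forecast of 2.15 Å for C3-C4 is 0.22 Å longer than the calculated value. The second new bond appears as C7-C9 measuring 2.47 Å. The forecast of 2.55 Å for C7-C9 is 0.08 Å longer than the calculated value and counts as a hit.

How far have the bonds come at that point? A word on the measure: the bond orders are of Wiberg's kind, in the IAO basis and the charges are IAO charges, at B3LYP-D3(BJ)/def2-SVP. By that measure, C3-C4 stands at 56% of its change in bond order at the transition state, and C7-C9 stands at 26% of its change in bond order. In the calculation, on average the two forming bonds stand at 41% of their change in bond order. As for the place of the saddle point on the path, the blind forecast that the transition state would be early does not hold: the saddle point is central.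

What remains is the height. The convention comes in here: energies are given in free energy (harmonic, 1 atm) at ωB97X-D/def2-TZVP//B3LYP-D3(BJ)/def2-SVP in the gas phase, unless something else is named, and a barrier is counted from the separated molecules. The computed climb is a 32.4 kcal/mol barrier in free energy (harmonic, 1 atm) above the separated molecules at ωB97X-D/def2-TZVP//B3LYP-D3(BJ)/def2-SVP in the gas phase. Set against that number, the blind forecast of 25.0 kcal/mol for the barrier in free energy (harmonic, 1 atm) above the separated molecules at ωB97X-D/def2-TZVP//B3LYP-D3(BJ)/def2-SVP in the gas phase lies 7.4 kcal/mol under the calculated value.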